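`O=[C:3]=[CH:9]Br.O=[N+]([O-])c1cccc([CH:1]=[O:2])c1>>O=[N+]([O-])c1cccc([C@@H:1]2[C@H:9](Br)[C:3](=O)[O:2]2)c1`

`O=[C:3]=[CH:9]Cl.O=[N+]([O-])c1cccc([CH:1]=[O:2])c1>>O=[N+]([O-])c1cccc([C@@H:1]2[C@H:9](Cl)[C:3](=O)[O:2]2)c1`

The two reactions drawn here belong to one class: read from left to right, each is a [2+2] cycloaddition of a ketene with a carbonyl compound to a beta-lactone.

The single change between the two structures is the halogen on C9: a bromine atom in the bromo member, a chlorine atom in the chloro member. Everything else in the drawings is shared by the two members. Each ketene is a short chain: a terminal oxygen double-bonded to C3, C3 double-bonded to C9, and C9 carrying one hydrogen and the halogen. The other molecule is a benzene ring with two groups meta to each other: an aldehyde group, in which C1 carries one hydrogen and is double-bonded to O2, and a nitro group.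

Two bonds form: C9-C1 and C3-O2. The C9-C3 bond drops to a single bond, and the C1-O2 bond drops to a single bond. No bond breaks as drawn. The oxygen on C3 stays a carbonyl oxygen, and the drawing leaves the nitro group and the benzene ring untouched.

The halogen sits directly on a reacting atom: C9 is an end of the new C9-C1 bond. The bond from C9 to the halogen is itself drawn alike on both sides.

The product of each member is a four-membered lactone ring. That ring runs through C1, C9, C3 and O2, with the carbonyl on C3, the halogen and a hydrogen on C9, and the nitrophenyl group and a hydrogen on C1. C1 and C9 are stereocentres, each drawn with one defined configuration.

A gap is called only where it is larger than 1.0 kcal/mol; a barrier means, for both members, the height above the separated molecules; both media use one set of geometries, optimised in the gas phase; all barriers here are electronic energies from one level, B3LYP-D3(BJ)/def2-SVP.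

In the gas phase the calculation gives 14.5 kcal/mol for the bromo member and 12.8 kcal/mol for the chloro member: the two lie 1.7 kcal/mol apart, and the chloro member has the lower barrier.

The barriers in a conductor-like polarizable continuum model of acetonitrile are 14.7 kcal/mol for the bromo member and 13.1 kcal/mol for the chloro member; the chloro member's is the lower by 1.6 kcal/mol.

Going from the gas phase to the conductor-like model of acetonitrile, the barrier of the bromo member moves by +0.2 kcal/mol, that of the chloro member by +0.3 kcal/mol; the chloro member's barrier less the bromo member's makes a gap of -1.7 kcal/mol before the change and of -1.6 kcal/mol after, a move of 0.1 kcal/mol.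

Across 455 counted pairs of 355 reactions in this class, a barrier's move has a median size of 0.9 kcal/mol, a gap's move one of 0.7 kcal/mol, and eight of ten gaps move by no more than 1.5 kcal/mol; counted over the 332 pairs whose gap is called in the gas phase: the same order in the conductor-like model of acetonitrile in 306, the other order in 5, too close to call in 21; this pair is among those counted.

With a further pair of the class in view, what the gap is in the gas phase serves as the estimate in the conductor-like model of acetonitrile, and eight of ten stay within 1.5 kcal/mol of that; a barrier by itself moves by 0.9 kcal/mol in the median, more than a gap (0.7 kcal/mol) but less than twice as far; none of these numbers says how accurate the continuum model is.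

This pair's gap moves by 0.1 kcal/mol, within the allowance of 1.5 kcal/mol; the order of the two holds, with the chloro member the lower in the gas phase as in the conductor-like model of acetonitrile.

How often such an estimate holds was counted on some computed cases of the class; for further cases it may hold less often.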